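`n1n(-c2nc([NH:3][C@:4]3([C@H:2]([CH3:8])[CH2:9][CH2:1][CH2:5][CH2:6]3)[C:7]#N)nc(NC)n2)cnc1`

Rings first: a cyclohexane, a triazine and a triazole. The triazole sits on the triazine through a ring nitrogen, a methylamino group sits on another triazine carbon, and N3, which also carries a hydrogen, bridges the remaining triazine carbon to C4 of the cyclohexane. C4 also holds the cyano carbon C7, and its ring neighbour C2 holds the methyl carbon C8. The ring bond C4-C2 joins those substituted carbons, while C6, C5, C1 and C9 carry only hydrogens beyond their ring bonds.

`n1n(-c2nc([NH:3][C@:4]3([C@H:2]([CH3:8])[CH2:9][CH2:1][CH2:5][CH2:6]3)[C:7]#N)nc(NC)n2)cnc1`

The moving part is the whole cyclohexane, walked as C4-C6-C5-C1-C9-C2. The motion is a cyclohexane ring passing out of its chair. The ring starts as a chair and finishes as a twist-boat. The neural network potential OrbMol v2 produced the structures and energies. In the chair, N3 on C4 is equatorial, C7 on C4 is axial and C8 on C2 is equatorial. A chair with an axial group need not be the lower of the ring's two chairs.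

The forecaster, who had only the drawing and the motion, began from the parent ring: an unsubstituted chair passed through a half-chair-like crest with several eclipsed bonds and settled into a twist-boat, and the question was how the substituents shifted those values. The starting chair looked like a good one, with the slim, linear cyano carbon C7 paying very little across the ring in its axial site and the bulkier amino nitrogen N3 and the methyl C8 both equatorial. Still, N3 and C8 sat gauche on neighbouring carbons, and the forecaster reasoned that the twist partly relieved that strain, while leaving the chair also removed the small axial contacts of C7. For the twist-boat, the forecaster pictured a twist that put the substituents on C4 and C2 at pseudo-equatorial or isoclinal positions, with the triazine-bearing amino group pointing outward and free to rotate while keeping its conjugation with the triazine, and on that thinking the end point came out slightly below the parent value. The crest seemed less favoured, as flattening around quaternary C4 and branched C2 eclipsed substituents along the C4-C2 bond if that bond lay in the flat section, though the path could flatten elsewhere, at C5 and C1. The forecaster settled on a barrier near the parent value or slightly above it.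

Now the calculation. The potential was built to copy ωB97M-V with def2-TZVPD. Energies next, all from this path. Barriers start from the starting form, in gas-phase electronic energy, except where stated. The path takes a climb of 11.0 kcal/mol in electronic energy to the saddle point and carries a barrier of 11.0 kcal/mol in free energy at 298 K, low modes treated after Grimme. The path began from a single starting conformer. For the barrier in electronic energy the guess came to 10.8 kcal/mol, 0.2 kcal/mol too low. At the saddle point the total pucker of the ring comes to 0.59 Å; it is 0.58 Å in the chair and 0.78 Å in the twist-boat. The end lies 5.5 kcal/mol above the start in electronic energy. In free energy at 298 K the end lies at 5.5 kcal/mol against the start. The guess of 5.0 kcal/mol for end minus start in electronic energy turned out 0.5 kcal/mol too low. That leaves a barrier of 5.5 kcal/mol in electronic energy for the way back. This is the first leg of a ring inversion; the way on to the other chair was not computed.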